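Which bonds have to be made and broken, and between which named atoms, in `C1C[C:6](=[O+:4][O-:2])C1.N#CCC1([SH:3])CC1>>N#CCC1([S:3][C:6]2([O:4][OH:2])CCC2)CC1`?

As drawn, from left to right, this step is an addition of the S-H bond of a single thiol molecule across a carbonyl oxide, computed in the gas phase.

C6-S3 and O2-H3 are the new bonds, and S3-H3 breaks; H3 passes from S3 to O2. Now the molecules, beginning on the left. The carbonyl oxide is built on a cyclobutane ring. Its carbon C6 belongs to that ring, has two methylene groups as neighbours and carries a double bond to O4. O4 bears the formal positive charge and is joined by a single bond to the terminal O2, which bears the formal negative charge. The thiol is built on a cyclopropane ring. One carbon of that ring carries S3, with H3 on it, and also a cyanomethyl group, a methylene joined to the cyano group. On the right stands a single molecule, in which S3 links that cyclopropane carbon to C6. C6-O4 drops to a single bond, and C6 has four single bonds: to its two ring neighbours, to S3 and to O4. O2 stands at the end of a hydroperoxy group, with O4 on one side and H3 on the other. This product carries no formal charges.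

The comparison is of electronic energies in the gas phase; the geometries come from B3LYP-D3(BJ)/def2-SVP and stay the same at both levels; by reaction energy is meant the difference between the separate, relaxed molecules of the two sides. At B3LYP/def2-SVP this step's reaction energy is -38.9 kcal/mol; at B3LYP-D3(BJ)/def2-SVP it is -48.7 kcal/mol; the shift is -9.8 kcal/mol. Within the class, over 92 counted steps, the same change of level shifts the reaction energy by -8.5 kcal/mol in the median, by -9.9 kcal/mol to -7.4 kcal/mol in eight of ten; this step is among those counted and lies inside that span. Given a further step of the class, its reaction energy at B3LYP/def2-SVP less 8.5 kcal/mol stands for the one at B3LYP-D3(BJ)/def2-SVP, allowing 1.4 kcal/mol (how far that span reaches from its median); that margin is on the change of level alone. This step by the rule: -38.9 kcal/mol less 8.5 kcal/mol comes to -47.4 kcal/mol; at B3LYP-D3(BJ)/def2-SVP the calculation gives -48.7 kcal/mol; the difference, 1.3 kcal/mol, is inside the margin; without the median shift the two values lie 9.8 kcal/mol apart.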